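A: Every bond survives this step, and the nitroimidazole, the thiadiazole ring and the trifluoroacetyl group all keep their atoms: `[N+](=O)([O-])c1n(C)c(nc1)-c1s[c:2]([NH:7][C:5]([C:1](F)(F)[F:4])=[O:3])[n:6]n1`

B: The moving part is C5-N7, which joins the trifluoroacetyl carbonyl to the nitrogen on the thiadiazole ring.

The step is a rotation about the bond from carbon to nitrogen in an N-aryl amide.

A: Which atoms trade places beside the carbonyl?

B: At the start H7 stands on the side of O3, and at the end C2 does.

A: Where do the figures come from?

B: The origin of energies and geometries is a neural network potential, OrbMol v2.

A: What did the blind forecast reason?

B: The forecaster saw a note on the starting form, the drawing and the kind of step, and no number. It judged the start to be the less usual amide geometry, with the ring pushed toward the bulky trifluoromethyl group. It took the end to be clearly lower, free of that crowding and able to place O3 near the ring sulfur in a flat, attractive contact. It traced the barrier to breaking the donation of the nitrogen lone pair into the carbonyl, a cost that the trifluoromethyl group raised by making the carbonyl a stronger acceptor. The thiadiazole, further drawn on by the nitroimidazole, competed for that lone pair and kept stabilising the nitrogen at the saddle point, which lowered the cost again. It pictured C5-N7 losing its partial double-bond character there, while the nitrogen stayed nearly flat and the electron-poor acyl carbon limited the stretch.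

A: What did the calculation find?

B: Energies are gas-phase electronic energy, measured from the starting minimum, except where stated. The step climbs over a 10.8 kcal/mol barrier in electronic energy.

A single initial conformer lies behind the barrier.

The thermal treatment gives a free energy barrier of 10.2 kcal/mol at 298 K and one atmosphere (low modes after Grimme). The second minimum sits 8.9 kcal/mol below the first in electronic energy. The free energy of the step at 298 K comes to -8.6 kcal/mol. For the barrier in electronic energy the forecast was 10.0 kcal/mol, 0.8 kcal/mol too low. On the end minus the start in electronic energy the forecaster said -6.0 kcal/mol, which is 2.9 kcal/mol too high.

A: What stands behind those energies?

B: OrbMol v2 mimics ωB97M-V in def2-TZVPD.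

A: And the axis itself?

B: C5-N7 passes from 1.37 Å at the start to 1.44 Å at the saddle point and to 1.36 Å at the end. On the axis at the transition state the forecaster named 1.42 Å, which is 0.02 Å too short. The angle sum at N7 is 359° at the start, about 350° in the transition structure and 360° at the end.

A: How do the groups on N7 sit during the turn?

B: At the transition state both groups on N7 lean toward O3, one on each face of the carbonyl plane. The torsion O3-C5-N7-H7 reads 75° at the saddle, against about 0° at the start and about 180° at the end. The dihedral angle O3-C5-N7-C2 runs from about -165° at the start to -66° at the saddle and to about 0° at the end.

A: Which other parts take part?

B: The group joined through C2-N7 turns as well. The tilt about C2-N7, counted from flat, moves from about 50° through about 25° in the transition structure to about 0°. C5-C1 turns as well on the way. The dihedral angle N7-C5-C1-F4 reads 62° in the transition structure, against about 150° at the start and about 120° at the end.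

A: Is there a second route?

B: Only one of the two ways over the top was computed.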